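In `CO/[CH:8]=[N:2]/[CH3:5]>>CO[C-:8]=[N+:2]=[CH2:5].[H][H]` the bond to be made is H8-H5, and the bonds to be broken are C8-H8 and C5-H5. The steps of one class all share one pattern of changing bonds between the same elements; in this step a hydrogen-hydrogen bond forms, two carbon-hydrogen bonds break and a carbon-nitrogen single bond becomes a double bond; the members are steps that start from one molecule, taken from two public data sets and computed anew. For the class it counts which bonds change and which of them share an atom, nothing else in the molecule; no member has more than 7 non-hydrogen atoms.

The reactant is an imidate with five non-hydrogen atoms, and every atom in it is formally neutral as drawn. C8 carries the methoxy group through its oxygen, the hydrogen H8, and a double bond to N2. N2 also carries the methyl carbon C5, and H5 is one of the three hydrogens on C5. H8 and H5 stand on different carbons, with N2 as the single atom between C8 and C5. C8-H8 breaks at the carbon that carries oxygen and nitrogen, whereas C5-H5 breaks at a carbon whose one non-hydrogen neighbour is N2. The step gives two products from the one reactant. One is molecular hydrogen, made up of the new H8-H5 bond. In the other, N2-C5 rises to a double bond, and N2 stands doubly bonded to both carbons with a formal positive charge. C8 now bears a formal negative charge and the methoxy group as its one substituent, while C5 is a methylene end with two hydrogens.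

The two barriers told here count from the minimum at the reactant end of the path; in this class one molecule passes through the saddle point; all at B3LYP-D3(BJ)/def2-SVP in the gas phase, the geometries and harmonic frequencies too. To the electronic barrier is added the change in zero-point energy, the energy that a molecule's vibrations keep even at absolute zero. -6.4 kcal/mol: that is the correction of this step, whose barrier is 79.0 kcal/mol in electronic energy and 72.6 kcal/mol with zero-point energy. Over 40 counted steps of the class: a median correction of -6.0 kcal/mol, -6.4 kcal/mol to -5.3 kcal/mol for four in five; this step's correction lies at the lower end of that range. With only the electronic barrier of a further step in hand: take off 6.0 kcal/mol, keep 0.7 kcal/mol as margin; at least four of five counted steps lay inside. For this step the median correction gives 73.0 kcal/mol, the computed barrier 72.6 kcal/mol: a gap of 0.4 kcal/mol, inside the margin.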